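Notes to self, reading the drawing `O=[N+]([O-])c1cc[c:5](-[c:6]2[n:7][o:1][c:4](=O)[o:8]2)cn1>>O=[C:4]=[O:1].O=[N+]([O-])c1cc[c:5]([N:7]=[C:6]=[O:8])cn1`: the group on the reacting carbon C6 is a pyridine ring, joined through its carbon C5. On that pyridine a nitro group stands para to C5, on the carbon beside the ring nitrogen. The two ring neighbours of C5 are carbons bearing hydrogen, and neither carries a group.

The other ring of the starting molecule has five atoms: two carbons, two oxygens and a nitrogen. Going round it, C6 is double-bonded to N7, N7 is joined to O1, O1 to C4, C4 to O8, and O8 back to C6. C4 stands between the two ring oxygens and carries a third oxygen as a carbonyl outside the ring.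

In the one step drawn, this ring comes apart and the pyridine shifts from carbon to nitrogen: N7-O1 breaks, C4-O8 breaks, C5-C6 breaks and C5-N7 forms. What is new in the products: C5 now bears N7, and N7, C6 and O8 make up an isocyanate group, in which C6-O8 rises to a double bond. C4 departs with O1 and its carbonyl oxygen as carbon dioxide, and O1-C4 rises to a double bond.

The numbers of 50 reactions of our own computing, each, as drawn, a loss of carbon dioxide from a dioxazolone to an isocyanate (the Lossen type), stand together on a card (a summary in numbers, counted over reactions of one class) of this reaction's class; all of them start from a 1,4,2-dioxazol-5-one whose position 3 bears a pyridin-3-yl ring with a group at its own position 6. At ωB97M-V/def2-TZVP//B3LYP-D3(BJ)/def2-SVP in the gas phase, all energies are electronic; a barrier counts from the minimum at the reactant end of the path. The card's barriers have a median of 44.5 kcal/mol; eight of ten lie between 44.1 kcal/mol and 45.0 kcal/mol. The card's test on itself: each member is left out in turn and given the median of the others; the mean absolute error is 0.3 kcal/mol, and 100% of the estimates lie within two kcal/mol. Made without this reaction, the estimate is 44.5 kcal/mol. Computed for this reaction itself, the barrier is 44.7 kcal/mol. The range of eight in ten of the card's barriers has this one inside it. The estimate came out 0.2 kcal/mol too low, a miss smaller than the card's mean error of 0.3 kcal/mol. At the saddle point, for C5-N7 the card's middle eight tenths run from 2.13 Å to 2.16 Å, the card's estimate is 2.15 Å, the calculated length 2.17 Å; for C5-C6 the card's middle eight tenths run from 1.52 Å to 1.53 Å, the card's estimate is 1.52 Å, the calculated length 1.53 Å; for N7-O1 the card's middle eight tenths run from 1.91 Å to 1.95 Å, the card's estimate is 1.93 Å, the calculated length 1.90 Å; for C4-O8 the card's middle eight tenths run from 2.06 Å to 2.20 Å, the card's estimate is 2.13 Å, the calculated length 2.30 Å.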